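In `Clc1ccc([N:8]=[N+:1]=[N-:9])cc1.Clc1cccc([C:4]#[N:6])c1>>Clc1ccc(-[n:8]2[n:1][n:9][n:6][c:4]2-c2cccc(Cl)c2)cc1` the bonds to make are N8-C4 and N9-N6, and the bonds that must change are C4-N6, drawn triple on the left, and N8-N1 and N1-N9, drawn double on the left; all stand as ring bonds on the right. As drawn, from left to right, this step is a 1,3-dipolar cycloaddition of an organic azide to a cyano group. The azide `Clc1ccc([N:8]=[N+:1]=[N-:9])cc1` is a chain of three nitrogens, N8, N1 and N9, joined by two double bonds. N1 carries a formal plus charge and N9 a formal minus charge. N8 is bonded to a benzene ring, and a chlorine stands para to it on that ring. The nitrile `Clc1cccc([C:4]#[N:6])c1` has C4 triple-bonded to N6. C4 is bonded to a second benzene ring, with a chlorine meta to the cyano group, and N6 is the end atom, with no other neighbour. The two outer nitrogens of the azide are the ones that bond: N8 takes C4, and N9 takes N6. N1, the middle atom, gains no new partner. What is new in `Clc1ccc(-[n:8]2[n:1][n:9][n:6][c:4]2-c2cccc(Cl)c2)cc1` is a five-membered ring of four nitrogens and one carbon, closed by N8-C4 and N9-N6, with no formal charge left on it. N8 bears the para-chlorinated benzene ring, C4 the meta-chlorinated one, and these two ring atoms are neighbours; N1, N9 and N6 bear no substituent. Geometries from B3LYP-D3(BJ)/def2-SVP; on them electronic energies in the gas phase, barriers from the separated molecules. 20.8 kcal/mol at B3LYP-D3(BJ)/def2-SVP, 25.6 kcal/mol at ωB97M-V/def2-TZVP: this step's barrier moves by +4.8 kcal/mol between the two. In its class the 31 steps computed alike have a median move of +5.5 kcal/mol; eight of ten moves range from +4.8 kcal/mol to +8.6 kcal/mol: this step lies at the lower edge of that span. The rule to carry over to a next step of this class computed alike: barrier at B3LYP-D3(BJ)/def2-SVP plus the class's median gives the barrier at ωB97M-V/def2-TZVP, within 3.1 kcal/mol for eight of ten or more of the steps counted. The bare distance between this step's two barriers is 4.8 kcal/mol; the sum comes to 26.3 kcal/mol with the median, 0.7 kcal/mol away: within the allowance. This step is one of the 31 steps counted.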